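`C[Si](C)(C)C[C:1]1=[C:2](C)[CH2:9][N:7]=[N:3][CH2:8]1`

A methyl group sits on C2 and a trimethylsilylmethyl group on C1 in the reaction `C[Si](C)(C)C[C:1]1=[C:2](C)[CH2:9][N:7]=[N:3][CH2:8]1>>C[Si](C)(C)C[C:1]([C:2](C)=[CH2:9])=[CH2:8].[N:3]#[N:7]`. The step drawn here, read from left to right, is a retro-Diels-Alder loss of dinitrogen from a 3,6-dihydropyridazine to a diene. The reactant `C[C:2]1=[C:1](C[Si](C)(C)C)[CH2:8][N:3]=[N:7][CH2:9]1` is a six-membered ring of four carbons and two nitrogens. C1 and C2 share the ring's carbon-carbon double bond, and N3 and N7 share its nitrogen-nitrogen double bond. The methylene carbon C8 links C1 to N3, and the methylene carbon C9 links C2 to N7. On the product side stand two separate molecules. One, `[CH2:9]=[C:2](C)[C:1](=[CH2:8])C[Si](C)(C)C`, is a diene whose four-carbon backbone is C8, C1, C2 and C9, with methylene ends at C8 and C9. The other, `[N:3]#[N:7]`, is dinitrogen, made up of N3 and N7. C8-N3 breaks and C9-N7 breaks, and no new sigma bond appears between separate atoms. C8-C1 rises to a double bond, and C2-C9 rises to a double bond. C1-C2 drops to a single bond, the link between the two double bonds of the diene. N7-N3 is a double bond in the reactant and a triple bond in the product. All energies are electronic energies in the gas phase; a reaction energy is the difference between the separate, relaxed molecules of the two sides; the geometries come from B3LYP-D3(BJ)/def2-SVP and stay the same at both levels. This step's reaction energy reads -27.6 kcal/mol at B3LYP-D3(BJ)/def2-SVP and -34.5 kcal/mol at B3LYP-D3(BJ)/def2-TZVP; that is a shift of -6.9 kcal/mol. Over 345 counted steps of this class, the shift has its median at -6.1 kcal/mol; -6.6 kcal/mol to -5.5 kcal/mol holds eight of ten; this step, one of those counted, lies under that span. For a further step in this class, take 6.1 kcal/mol off its reaction energy at B3LYP-D3(BJ)/def2-SVP to estimate the one at B3LYP-D3(BJ)/def2-TZVP, give or take 0.6 kcal/mol (how far that span reaches from its median); what the margin covers is the shift's spread among the counted steps, not the error of either level. Applied to this step, the rule turns -27.6 kcal/mol into -33.7 kcal/mol (less 6.1 kcal/mol), where B3LYP-D3(BJ)/def2-TZVP gives -34.5 kcal/mol, a gap of 0.8 kcal/mol, outside the margin.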